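`Fc1cccc([C@@H:3]2[CH2:2][C@@H:1]3[CH:6]=[CH:7][C@H:9]2[CH:11]=[CH:4]3)c1`

The reacting carbon C3 carries a hydrogen and a fluorophenyl ring, with the fluorine meta to the ring carbon bonded to C3, and its neighbour C2 is a methylene carbon: `Fc1cccc([C@@H:3]2[CH2:2][C@@H:1]3[CH:6]=[CH:7][C@H:9]2[CH:11]=[CH:4]3)c1>>Fc1cccc([CH:3]=[CH2:2])c1.[cH:1]1[cH:6][cH:7][cH:9][cH:11][cH:4]1`. The step drawn here, read from left to right, is a retro-Diels-Alder loss of an alkene from a bicyclooctadiene to an arene.

The reactant `Fc1cccc([C@@H:3]2[CH2:2][C@H:1]3[CH:4]=[CH:11][C@@H:9]2[CH:7]=[CH:6]3)c1` has a bicyclic skeleton with C1 and C9 as its bridgeheads, each bearing one hydrogen. Three bridges join these two atoms. The saturated bridge is C3-C2, with C2 bonded to C1 and C3 bonded to C9. The other two bridges are the double bonds C6-C7 and C11-C4, with C6 and C4 attached to C1, and C7 and C11 attached to C9. C1, C3 and C9 are drawn with defined configuration in the reactant, and the products carry no stereocentre.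

The product side consists of two separate molecules. One is the styrene `[CH2:2]=[CH:3]c1cccc(F)c1`, which contains C2, C3 and the fluorophenyl ring. The other is benzene `[cH:1]1[cH:6][cH:7][cH:9][cH:11][cH:4]1`, whose ring consists of C1, C6, C7, C9, C11 and C4. The bonds C1-C2 and C9-C3 break, and no bond forms between atoms that are unbonded in the reactant. C3-C2 rises to a double bond, the vinyl group of the styrene. C1-C6, C1-C4, C7-C9 and C9-C11 are single bonds in the reactant, C6-C7 and C11-C4 are double bonds there, and on the product side these are the ring bonds of benzene.

A reaction energy is the difference between the separate, relaxed molecules of the two sides; electronic energies in the gas phase are used throughout; only the level of the energy changes: the geometries are those of B3LYP-D3(BJ)/def2-SVP. From B3LYP/def2-SVP to B3LYP-D3(BJ)/def2-SVP this step's reaction energy goes from -18.7 kcal/mol to -8.6 kcal/mol; the shift is +10.1 kcal/mol. Over 149 counted steps of this class, the same change of level shifts the reaction energy by +8.0 kcal/mol in the median, by +7.2 kcal/mol to +9.4 kcal/mol in eight of ten; this step, one of those counted, lies over that span. For a further step of this class, add 8.0 kcal/mol to the value at B3LYP/def2-SVP, and the result estimates its reaction energy at B3LYP-D3(BJ)/def2-SVP; the margin is 1.4 kcal/mol, that span's farthest reach from its median; the margin is on the shift between the two levels alone, not on how accurate either level is. For this step the rule yields -18.7 kcal/mol plus 8.0 kcal/mol, that is -10.7 kcal/mol; at B3LYP-D3(BJ)/def2-SVP the calculation gives -8.6 kcal/mol, a gap of 2.1 kcal/mol, outside the margin.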